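The forecaster could see the structures, the bonds that change, the level, the medium and what was asked. It could see no number of the calculation.

The reaction as drawn is `[H]/[N:3]=[CH:1]/[CH:5](C)[CH2:2][CH:6](C)N>>C/[CH:5]=[CH:1]\[NH2:3].C[C:6](N)=[CH2:2]`.

What can be read off this drawing? The chain runs from the nitrogen N3, double-bonded to C1, through C5 and C2 to C6. C5 bears a methyl group, and C6 bears a methyl group, an amino group and H6. N3-H6 forms, C6-H6 breaks and C2-C5 breaks, so one molecule gives two. C1-C5 rises to a double bond, C6-C2 rises to a double bond and N3-C1 drops to a single bond. At the transition state the reacting atoms form a ring of six atoms.

How high should the climb be? The forecaster reasoned that two strong single bonds are lost and that only one new single bond is gained. It thought that the amino group on C6 should weaken C6-H6 and stabilise the new double bond between C2 and C6. The nitrogen at the other end was thought to be a decent acceptor of the hydrogen. The forecaster argued that the atoms at both ends should trim the barrier. The forecaster concluded that the step should remain a fragmentation of strong bonds, and it guessed one firm figure for the barrier.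

Where should the hydrogen stand at the transition state? The forecaster pictured H6 shared between C6 and N3. It reasoned that the weakened C6-H6 and the nitrogen acceptor should leave the transfer partway. It expected C6-H6 to be clearly stretched and N3-H6 to be already shortened, and it guessed a length for each. The transition state would sit near the middle of the path, neither clearly early nor clearly late.

How far does H6 stand from the nitrogen? The computed path has N3-H6 measuring 1.02 Å at the product end of the path and N3-H6 measuring 1.19 Å at the transition state. The forecast of 1.28 Å for N3-H6 was 0.09 Å too long, which counts as a hit.

And how far from the carbon it departs from? The optimised structures have C6-H6 measuring 1.10 Å at the reactant end of the path and C6-H6 measuring 1.50 Å at the transition state. The forecast of 1.38 Å for C6-H6 was 0.12 Å too short.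

What of the link between the two fragments? The calculation has C2-C5 measuring 1.54 Å at the reactant end of the path and C2-C5 measuring 2.05 Å at the transition state.

How far has each bond come? The bond orders are of Wiberg's kind, in the IAO basis and the charges are IAO charges, at B3LYP-D3(BJ)/def2-SVP. H6 is held by an N3-H6 bond order of 0.58 at the transition state and a C6-H6 bond order of 0.32. N3-H6 has made 63% of its change in bond order, and C6-H6 has made 66% of its change in bond order. C2-C5 has made 48% of its change in bond order, with a C2-C5 bond order of 0.51. The other three bonds on the list show a C6-C2 bond order of 1.33, a C1-C5 bond order of 1.37 and an N3-C1 bond order of 1.41. H6 itself carries a charge of 0.12 e on H6 at the reactant end of the path and a charge of 0.20 e on H6 at the transition state. On average the three forming and breaking bonds stand at 59% of their change in bond order, with a synchronicity of 0.91 at the transition state. The blind forecast that the transition state would be central holds: the saddle point is central. The path runs in one stage.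

What does all this cost? The level is ωB97M-V/def2-TZVP//B3LYP-D3(BJ)/def2-SVP in the gas phase and the energies are given in electronic energy, unless something else is named; a barrier is counted from the minimum at the reactant end of the path. The whole step comes to a 13.1 kcal/mol reaction energy in electronic energy between the minima at the two ends of the path at ωB97M-V/def2-TZVP//B3LYP-D3(BJ)/def2-SVP in the gas phase. For the climb itself the calculation gives a 59.1 kcal/mol barrier in electronic energy above the minimum at the reactant end of the path at ωB97M-V/def2-TZVP//B3LYP-D3(BJ)/def2-SVP in the gas phase. The blind forecast of 41.0 kcal/mol for the barrier in electronic energy above the minimum at the reactant end of the path at ωB97M-V/def2-TZVP//B3LYP-D3(BJ)/def2-SVP in the gas phase was 18.1 kcal/mol too low.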